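Here is the drawing with the bonds we need to talk about: `COC(=O)C[N:2]=[N+:1]=[N-:4].FC(F)(F)[C:6]#[N:7]>>COC(=O)C[n:2]1[n:1][n:4][n:7][c:6]1C(F)(F)F`. Two bonds form, N2-C6 and N4-N7. N2 is the azide nitrogen that carries the methylene of the ester side chain, and N4 is the terminal azide nitrogen. C6 is the nitrile carbon that carries the trifluoromethyl group, and N7 is the nitrile nitrogen. No atom loses a neighbour in the drawing: C6-N7 starts as a triple bond, N1-N4 starts as a double bond, and both pairs stay bonded in the product. The product holds a five-membered ring of four nitrogens and one carbon.

The step drawn here, read from left to right, is a 1,3-dipolar cycloaddition of an organic azide to a nitrile.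

One saddle point lies between these two ends, and we want to know how high it is. But what do we mean by that height? Which energy do we count, and from which zero? How far does the answer move when we change the kind of energy, and how far when we change the level on the same geometries?

Let us fix the convention. Unless something else is named, an energy here is an electronic energy at ωB97M-V/def2-TZVP on geometries from B3LYP-D3(BJ)/def2-SVP in the gas phase, and a barrier is counted from the separated molecules. In those terms, the step faces a 17.0 kcal/mol barrier in electronic energy above the separated molecules at ωB97M-V/def2-TZVP//B3LYP-D3(BJ)/def2-SVP in the gas phase. Every other figure on our board belongs to this same saddle point.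

Now we walk through the kinds of energy, one line at a time. The next line holds an 18.0 kcal/mol barrier in electronic energy with zero-point energy above the separated molecules at ωB97M-V/def2-TZVP//B3LYP-D3(BJ)/def2-SVP in the gas phase. Going from electronic energy to electronic energy with zero-point energy at B3LYP-D3(BJ)/def2-SVP in the gas phase moves the barrier, counted from the separated molecules, by 1.0 kcal/mol, which counts as about the same. Enthalpy comes after that, with a 17.5 kcal/mol barrier in enthalpy above the separated molecules at ωB97M-V/def2-TZVP//B3LYP-D3(BJ)/def2-SVP in the gas phase. Going from electronic energy to enthalpy at B3LYP-D3(BJ)/def2-SVP in the gas phase moves the barrier, counted from the separated molecules, by 0.5 kcal/mol, which counts as about the same.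

The following line carries a 30.3 kcal/mol barrier in free energy (harmonic, 1 atm) above the separated molecules at ωB97M-V/def2-TZVP//B3LYP-D3(BJ)/def2-SVP in the gas phase. Going from electronic energy to free energy (harmonic, 1 atm) at B3LYP-D3(BJ)/def2-SVP in the gas phase raises the barrier, counted from the separated molecules, by 13.3 kcal/mol. The low modes get their own treatment on the next line, which holds a 31.2 kcal/mol barrier in free energy (low modes after Grimme, 1 atm) above the separated molecules at ωB97M-V/def2-TZVP//B3LYP-D3(BJ)/def2-SVP in the gas phase.

For dissolved species, the standard state of a free energy is the reference concentration at which every molecule is counted, a fixed amount per volume in place of a fixed gas pressure. Two lines remain for that change. The harmonic line now holds a 28.4 kcal/mol barrier in free energy (harmonic, 1 M) above the separated molecules at ωB97M-V/def2-TZVP//B3LYP-D3(BJ)/def2-SVP in the gas phase. The line with the treated low modes holds a 29.4 kcal/mol barrier in free energy (low modes after Grimme, 1 M) above the separated molecules at ωB97M-V/def2-TZVP//B3LYP-D3(BJ)/def2-SVP in the gas phase.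

What happens if we go back to the bare electronic energy, keep the geometries, and change only the level? On the geometries optimised at B3LYP-D3(BJ)/def2-SVP, the saddle point's and those of the minima on both sides, the barrier in electronic energy above the separated molecules in the gas phase comes to 11.5 kcal/mol at B3LYP-D3(BJ)/def2-SVP, 16.4 kcal/mol at M06-2X/6-311+G(d,p), 19.6 kcal/mol at M06-2X/def2-TZVP and 17.0 kcal/mol at ωB97M-V/def2-TZVP. Set against the level of the geometries, one step looks like this: in electronic energy in the gas phase, the change from B3LYP-D3(BJ)/def2-SVP to M06-2X/6-311+G(d,p)//B3LYP-D3(BJ)/def2-SVP raises the barrier, counted from the separated molecules, by 4.9 kcal/mol. The other comparison runs the same way: in electronic energy in the gas phase, the change from B3LYP-D3(BJ)/def2-SVP to M06-2X/def2-TZVP//B3LYP-D3(BJ)/def2-SVP raises the barrier, counted from the separated molecules, by 8.1 kcal/mol.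

Where does the step lead?

The step ends with a reaction energy in electronic energy between the minima at the two ends of the path at ωB97M-V/def2-TZVP//B3LYP-D3(BJ)/def2-SVP in the gas phase that comes to -35.0 kcal/mol.

We also have a reaction energy in electronic energy between the minima at the two ends of the path at B3LYP-D3(BJ)/def2-SVP in the gas phase that comes to -32.2 kcal/mol.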